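`CC/[CH:8]=[N+:4](/C)[CH2-:3].CO[C:5](C)=[CH2:9]>>CC[C@H:8]1[N:4](C)[CH2:3][CH2:9][C@@:5]1(C)OC`

`CC/[CH:8]=[N+:4](/C)[CH2-:3].C[C:5](C(F)(F)F)=[CH2:9]>>CC[C@@H:8]1[N:4](C)[CH2:3][CH2:9][C@:5]1(C)C(F)(F)F`

Taken from left to right as drawn, each of the two reactions is a 1,3-dipolar cycloaddition of an azomethine ylide to an alkene.

Same in both: the left-hand side holds the azomethine ylide `CC/[CH:8]=[N+:4](/C)[CH2-:3]`, with C8 double-bonded to the positively charged N4 and the negative charge on the methylene carbon C3. An ethyl group sits on C8, a methyl group on N4. Next to the ylide stands an alkene with a double bond between C5 and C9: C9 is a bare methylene end, and C5 carries a methyl group and the group that varies. The methoxy member's alkene is `CO[C:5](C)=[CH2:9]`, the trifluoromethyl member's is `C[C:5](C(F)(F)F)=[CH2:9]`. The right-hand side is one neutral molecule each, a five-membered ring running through N4, C3, C9, C5 and C8: `CC[C@H:8]1[N:4](C)[CH2:3][CH2:9][C@@:5]1(C)OC` for the methoxy member, `CC[C@@H:8]1[N:4](C)[CH2:3][CH2:9][C@:5]1(C)C(F)(F)F` for the trifluoromethyl member. New on the right are the bonds C8-C5 and C3-C9. C8-N4 drops to a single bond, C5-C9 drops to a single bond, and the charges on N4 and C3 are gone. The one changed group is the methoxy group of the methoxy member, which is the trifluoromethyl group in the trifluoromethyl member. On each side it sits directly on C5, one of the atoms whose bonds change.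

For both members the reaction energy is taken between the separate, relaxed molecules of the two sides, right-hand side less left-hand side; reactants and products keep the structures optimised at B3LYP-D3(BJ)/def2-SVP, at whichever level their energy is computed; the reaction energies compared are electronic ones, for the gas phase; two reaction energies within 1.0 kcal/mol of each other are too close to call; otherwise the more negative one is named as the lower. The methoxy member's reaction energy at B3LYP/def2-SVP amounts to -50.0 kcal/mol, the trifluoromethyl member's to -55.3 kcal/mol: the trifluoromethyl member is lower in reaction energy by 5.3 kcal/mol. At B3LYP-D3(BJ)/def2-SVP the methoxy member shows a reaction energy of -59.9 kcal/mol, the trifluoromethyl member one of -65.2 kcal/mol: the trifluoromethyl member is lower in reaction energy by 5.3 kcal/mol. The trifluoromethyl member's reaction energy less the methoxy member's equals the energy of an exchange on paper, in which the trifluoromethyl member's reaction runs forwards and the methoxy member's backwards. As the level changes, the methoxy member's reaction energy shifts by -9.9 kcal/mol, the trifluoromethyl member's by -9.9 kcal/mol; the difference is -5.3 kcal/mol both times: unchanged to the tenth. For this class the count runs over 603 pairs, which draw on 487 reactions: by size, reaction energies shift by 7.7 kcal/mol in the median and differences change by 0.8 kcal/mol; eight in ten differences change by no more than 1.4 kcal/mol; for the 487 pairs that can be ranked at B3LYP/def2-SVP, the ranking at B3LYP-D3(BJ)/def2-SVP is the same in 442, reversed in 2 and too close to call in 43; this pair was itself counted for the class. For a pair of the class that was not counted, the difference at B3LYP-D3(BJ)/def2-SVP can be put equal to the one at B3LYP/def2-SVP, a rule that is off by 1.4 kcal/mol or less eight times out of ten; of the 487 ranked pairs the ranking survives in 442; one reaction energy alone shifts by 7.7 kcal/mol in the median, at least double the 0.8 kcal/mol of a difference; agreement between the two settings is counted; the accuracy of either level is a separate matter. The rule holds exactly here: the difference is the same to the tenth at both settings; and the trifluoromethyl member keeps the lower reaction energy from B3LYP/def2-SVP to B3LYP-D3(BJ)/def2-SVP.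

How often such an estimate holds was counted on some computed cases of the class; for further cases it may hold less often.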